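Take the labelled atoms in `N#Cc1ccc([N:5]=[N+:4]=[N-:3])cc1.C1C[CH:2]=[CH:7]O1>>N#Cc1ccc([N:5]2[N:4]=[N:3][C@H:2]3CCO[C@@H:7]23)cc1` and ask what sits on each. N5 carries a benzene ring, and that ring has a cyano group para to N5. N3 is the terminal nitrogen, bonded to N4 alone. What about the other molecule? C7 carries the ring oxygen, C2 carries a ring methylene group, and each of the two carbons has one hydrogen. The two ends of the double bond therefore differ: one has oxygen on it, the other carbon. Now read across the arrow. N5-C7 forms and N3-C2 forms. C7-C2 and N4-N5 each drop to a single bond. The formal charges on N4 and N3 are gone in the product, which holds a new ring of five atoms fused to the oxygen ring.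

The step drawn here, read from left to right, is a 1,3-dipolar cycloaddition of an azide to an alkene.

You will hear people speak of the barrier of this step. Is that one number? The saddle point is one structure, but its height depends on two choices: where you start counting and which method supplies the energy. That leaves two questions. From what zero do we count? And what becomes of the figure when the method changes?

Let us fix a convention: unless something else is named, an energy here is an electronic energy at ωB97M-V/def2-TZVP on geometries from B3LYP-D3(BJ)/def2-SVP in the gas phase and a barrier is counted from the separated molecules. On that footing the calculation gives a 14.9 kcal/mol barrier in electronic energy above the separated molecules at ωB97M-V/def2-TZVP//B3LYP-D3(BJ)/def2-SVP in the gas phase.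

Now the zero. The separated molecules are one start. The minimum at the reactant end of the path, where the two partners sit as a complex, is another. What height does the same saddle point have from there? It stands at a 19.1 kcal/mol barrier in electronic energy above the complex of the two partners at ωB97M-V/def2-TZVP//B3LYP-D3(BJ)/def2-SVP in the gas phase. And how far apart do the two zeros lie at the level of the geometries? Counted from the complex of the two partners the barrier in electronic energy at B3LYP-D3(BJ)/def2-SVP in the gas phase is 6.5 kcal/mol higher than counted from the separated molecules. Keep basis-set superposition in mind: with a double-zeta basis, partners that sit close use each other's basis functions, so the complex and the saddle point both come out a few kcal/mol too low relative to the separated molecules.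

Next, the method. Keep every geometry as it is and change just the level at which the energy is taken. What does each level give? The barrier in electronic energy above the separated molecules in the gas phase, always with the saddle point and the minima on both sides as optimised at B3LYP-D3(BJ)/def2-SVP, comes to 7.7 kcal/mol at B3LYP-D3(BJ)/def2-SVP, 12.3 kcal/mol at B3LYP/6-31G(d), 6.0 kcal/mol at B3LYP-D3(BJ)/6-31G(d), 13.3 kcal/mol at ωB97X-D/6-311+G(d,p) and 14.9 kcal/mol at ωB97M-V/def2-TZVP. Now hold three of these against the level of the geometries. From B3LYP-D3(BJ)/def2-SVP to B3LYP/6-31G(d)//B3LYP-D3(BJ)/def2-SVP the barrier, counted from the separated molecules, rises by 4.6 kcal/mol; both barriers are in electronic energy in the gas phase. Then, from B3LYP-D3(BJ)/def2-SVP to B3LYP-D3(BJ)/6-31G(d)//B3LYP-D3(BJ)/def2-SVP the barrier, counted from the separated molecules, falls by 1.7 kcal/mol; both barriers are in electronic energy in the gas phase. Finally, from B3LYP-D3(BJ)/def2-SVP to ωB97X-D/6-311+G(d,p)//B3LYP-D3(BJ)/def2-SVP the barrier, counted from the separated molecules, rises by 5.6 kcal/mol; both barriers are in electronic energy in the gas phase.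

Where does the step lead? The path has a reaction energy that comes to -29.1 kcal/mol in electronic energy between the minima at the two ends of the path at B3LYP-D3(BJ)/def2-SVP in the gas phase. The step has a reaction energy that comes to -34.1 kcal/mol in electronic energy between the minima at the two ends of the path at ωB97M-V/def2-TZVP//B3LYP-D3(BJ)/def2-SVP in the gas phase.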